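Start with what can be read off the drawing and nothing else. The reactant, `O=[C:5]1[CH2:4][C@@H:6](c2ccccc2F)[O:2]1`, is a four-membered ring that holds one ring oxygen and a carbonyl group. C5 carries the carbonyl oxygen, and its ring neighbours are O2 and the methylene carbon C4. C6 is bonded to O2 and C4, and it bears one hydrogen and a phenyl ring with fluorine on the carbon next to the point of attachment. The aryl group therefore stands directly beside the ring oxygen, while C4 has only hydrogens besides its two ring bonds.

What do the products demand? They are carbon dioxide, `O=[C:5]=[O:2]`, and the fluorinated styrene `[CH2:4]=[CH:6]c1ccccc1F`. C4-C5 breaks, and C6-O2 breaks. C4-C6 rises to a double bond, and O2-C5 rises to a double bond. The ring is gone at the product end.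

The drawing stops there, and a sceptic has to ask what it leaves open. How high is the barrier on the way from one end to the other? Where on the path does the transition state lie? And do C4-C5 and C6-O2 change together, or one after the other? Each of these needs a number from the calculation, and each number needs its terms defined. Unless something else is named, an energy here is an electronic energy at B3LYP-D3(BJ)/def2-SVP in the gas phase, and a barrier is counted from the minimum at the reactant end of the path. By bond order is meant the Wiberg bond order in the IAO basis, by charge the IAO charge.

The objects to inspect are the two ring bonds that must break, and the place to begin is on the climb: 49% into the stretch of the path in which the bonds change, the electronic energy at B3LYP-D3(BJ)/def2-SVP in the gas phase stands at 31.6 kcal/mol above the minimum at the reactant end of the path; C4-C5 is 1.64 Å long (bond order 0.76), C6-O2 is 2.19 Å long (0.30).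

Is that point the top? The position of the saddle point has to be established separately. The transition state comes at 57% of the stretch of the path in which the bonds change. A position along the path is one measure, and the state of the bonds is another. Judged by how far the bond changes have come, the transition state is central.

Next comes the question of height. The path itself shows a barrier in electronic energy above the minimum at the reactant end of the path at B3LYP-D3(BJ)/def2-SVP in the gas phase that comes to 32.9 kcal/mol. Beside that figure stands a barrier in electronic energy above the minimum at the reactant end of the path at ωB97M-V/def2-TZVP//B3LYP-D3(BJ)/def2-SVP in the gas phase that comes to 40.1 kcal/mol.

One point on the far side of the saddle is still needed, with the same two ring bonds under inspection. On the descent toward the products, the calculation has this: 73% into the stretch of the path in which the bonds change, the electronic energy at B3LYP-D3(BJ)/def2-SVP in the gas phase stands at 25.8 kcal/mol above the minimum at the reactant end of the path; C4-C5 is 1.91 Å long (bond order 0.34), C6-O2 is 2.34 Å long (0.04).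

That leaves the question of sequence, and two separate things have to be known. Is there a single stage of bond change, or are there several? Along the path the bonds change in one stage. Within that, at what point does each bond reach the middle of its own change? C6-O2 reaches half of its change at 39% of the stretch of the path in which the bonds change, and C4-C5 reaches half of its change at 65% of that stretch. Which bond, then, moves in advance of the other? Along the path C6-O2 changes before C4-C5.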